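Bonds in play in `CC(C)(c1ccc(Cl)cc1)[S@H+:2][SiH2-:8]>>CC(C)(c1ccc(Cl)cc1)[S:2][SiH3:8]`: Si8-H2 forms, S2-H2 breaks. The step drawn here, read from left to right, is a shift of a hydrogen from sulfur to silicon in the Lewis adduct of a silylene with a single thiol molecule, the second half of the insertion into the S-H bond, computed in the gas phase.

Reactant first, for my own reference: `CC(C)([SH+:2][SiH2-:8])c1ccc(Cl)cc1` carries formal charges on two neighbouring atoms. S2 has the formal plus charge and three neighbours: H2, Si8 and a tertiary carbon. That carbon bears two methyl groups and a benzene ring, with a chlorine on the ring para to the attachment point. Si8 has the formal minus charge, and its neighbours are S2 and two hydrogens. H2 and Si8 share S2 as a neighbour, so the atom that receives H2 is directly bonded to the atom that holds it in the reactant. The labelled reactant is also drawn with a defined configuration at S2, which has three different neighbours.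

What is new in the product `CC(C)([S:2][SiH3:8])c1ccc(Cl)cc1` is the Si8-H2 bond. Si8 now bears three hydrogens and no formal charge. S2 is neutral too, with just two neighbours, the tertiary carbon and Si8, and its drawing carries no configuration mark. Reactant and product are isomers.

Harmonic frequencies, geometries and energies all come from B3LYP-D3(BJ)/def2-SVP; an ideal gas, 1 atm, 298.15 K; both barriers are heights above the reactant at its lowest located minimum; throughout this class one molecule passes through the saddle point. A free energy of activation holds more than the electronic barrier: the changes in zero-point energy and thermal enthalpy, and the entropy change times minus the temperature. This step's correction, -2.1 kcal/mol, is the barrier in free energy, 15.6 kcal/mol, less the electronic barrier, 17.7 kcal/mol. Four in five of 141 counted steps of the class show a correction from -2.8 kcal/mol to -1.7 kcal/mol, median -2.2 kcal/mol; this step's correction lies inside that range. Once 2.2 kcal/mol was taken off, the electronic barrier came within the margin, 0.6 kcal/mol, of the barrier in free energy in at least four of five counted steps; estimate a further step likewise. Here: 15.5 kcal/mol with the median correction, 15.6 kcal/mol by the calculation: 0.1 kcal/mol apart, inside the margin.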